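In `O=[c:3]1[o:4][n:7][c:8](-[c:6]2ccc(-c3ccccc3Cl)nc2)[o:5]1>>O=[C:3]=[O:4].Clc1ccccc1-c1cc[c:6]([N:7]=[C:8]=[O:5])cn1` the bond C6-N7 has to form, while C6-C8, N7-O4 and C3-O5 have to break. The reactant is built on a ring of five atoms. Going round it, C3 is joined to O4, O4 to N7, N7 to C8, C8 to O5, and O5 back to C3. C3 carries a carbonyl oxygen outside the ring and stands between the two ring oxygens. N7 has no substituent of its own. C8 carries the one group on this ring, a pyridine attached through C6. On either side of C6 in the pyridine lies a carbon bearing hydrogen, and one of these is next to the pyridine nitrogen. Opposite C6 in the pyridine, a carbon bears a phenyl ring with chlorine on the carbon next to its link. The small molecule that leaves is carbon dioxide, made of C3, O4 and the carbonyl oxygen, and O4-C3 rises to a double bond. What stays behind is the pyridine with a chain of three atoms on C6, running through N7 and C8 to O5, and in that chain C8-O5 rises to a double bond.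

This reaction's class has a card (the numbers of one class's reactions, counted together), which rests on 50 reactions of our own computing; each is, as drawn, a loss of carbon dioxide from a dioxazolone to an isocyanate (the Lossen type); without exception they start from a 1,4,2-dioxazol-5-one whose position 3 bears a pyridin-3-yl ring with a group at its own position 6. All energies here are electronic, at ωB97M-V/def2-TZVP//B3LYP-D3(BJ)/def2-SVP in the gas phase, and a barrier is measured from the minimum at the reactant end of the path. The card's median barrier is 44.5 kcal/mol, and eight of ten of its barriers lie between 44.1 kcal/mol and 45.0 kcal/mol. With each member left out in turn, the median of the others misses its barrier by 0.3 kcal/mol on the mean and comes within two kcal/mol for 100% of them. Made without this reaction, the estimate is 44.5 kcal/mol. Calculated, this reaction's barrier is 45.0 kcal/mol. This reaction's barrier falls at the upper edge of the span of eight of ten of the card's barriers, within 0.1 kcal/mol of that end. At 0.5 kcal/mol too low, the estimate's miss is larger than the card's mean error of 0.3 kcal/mol. At the saddle point, the card has C6-N7 between 2.13 Å and 2.16 Å in eight of ten reactions and estimates 2.15 Å; calculated: 2.15 Å; the card has C6-C8 between 1.52 Å and 1.53 Å in eight of ten reactions and estimates 1.52 Å; calculated: 1.52 Å; the card has N7-O4 between 1.91 Å and 1.95 Å in eight of ten reactions and estimates 1.93 Å; calculated: 1.93 Å; the card has C3-O5 between 2.06 Å and 2.20 Å in eight of ten reactions and estimates 2.14 Å; calculated: 2.12 Å.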